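`C[Si](C)(C)Cc1ccc[n:9][c:7]1[N:4]=[N+:6]=[N-:2]>>C[Si](C)(C)Cc1ccc[n:9]2[c:7]1[n:4][n:6][n:2]2`

`CCC(=O)c1ccc[n:9][c:7]1[N:4]=[N+:6]=[N-:2]>>CCC(=O)c1ccc[n:9]2[c:7]1[n:4][n:6][n:2]2`

The two reactions drawn here belong to one class: read from left to right, each is an azide-tetrazole ring closure.

What stays the same in the (trimethylsilyl)methyl member and the propanoyl member is the core: a pyridine ring with an azide group on C7, the ring carbon bonded to the ring nitrogen N9. The azide is a chain of three nitrogens, with N4 on C7, N6 in the middle and N2 at the free end. To close the ring, the free end of the chain bonds to the ring nitrogen. N9-N2 is the one bond that forms, and as drawn no bond breaks. C7-N4 gains double-bond character. The one group that changes sits on the other ring neighbour of C7, next to a reacting atom and never on one. In the (trimethylsilyl)methyl member, a methylene is joined to the ring, and it carries a silicon with three methyl groups. In the propanoyl member, a carbonyl carbon is joined to the ring, and it carries an ethyl group. Each product keeps its group in the same ring position. Each product has a new five-membered tetrazole ring, made of four nitrogens and one carbon and fused to the six-membered ring.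

The numbers compared are electronic energies in the gas phase; a barrier means, for both members, the height above the reactant at its lowest located minimum; a gap is called only where it is larger than 1.0 kcal/mol; each structure is the one optimised at B3LYP-D3(BJ)/def2-SVP, whatever the level of its energy. At M06-2X/def2-TZVP one finds a barrier of 23.4 kcal/mol for the (trimethylsilyl)methyl member and of 22.2 kcal/mol for the propanoyl member, a gap of 1.2 kcal/mol with the propanoyl member as the lower. The (trimethylsilyl)methyl member comes to a barrier of 19.9 kcal/mol at ωB97M-V/def2-TZVP, the propanoyl member to one of 18.9 kcal/mol: 1.0 kcal/mol apart, and so too close to call. Set against M06-2X/def2-TZVP, ωB97M-V/def2-TZVP moves the (trimethylsilyl)methyl member's barrier by -3.5 kcal/mol and the propanoyl member's by -3.3 kcal/mol; with its sign, as the propanoyl member's barrier less the (trimethylsilyl)methyl member's, the gap reads -1.2 kcal/mol and then -1.0 kcal/mol: a move of 0.2 kcal/mol. For the 424 pairs counted in this class, which 368 reactions make up, barriers move by 3.5 kcal/mol in the median, gaps by 0.1 kcal/mol, each taken without its sign; in eight of ten pairs the gap moves by 0.1 kcal/mol at most; of the 58 pairs whose gap is called at M06-2X/def2-TZVP, the order at ωB97M-V/def2-TZVP is the same in 51, the reverse in none and too close to call in 7; this pair is among those counted. If a further pair of this class is in question, the gap at M06-2X/def2-TZVP stands for the gap at ωB97M-V/def2-TZVP, give or take 0.1 kcal/mol in eight cases of ten; the barriers themselves move at least twice as far: 3.5 kcal/mol in the median against 0.1 kcal/mol; none of these numbers says how accurate either level is. This pair's own move of the gap, 0.2 kcal/mol, lies beyond the 0.1 kcal/mol that covers eight cases of ten; the pair's order, called at M06-2X/def2-TZVP, comes too close to call at ωB97M-V/def2-TZVP.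

How often such an estimate holds was counted on some computed cases of the class; for further cases it may hold less often.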